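`CCC/[C:9](C)=[S+:7]/[O-:2].C[C:4]#[CH:6]`

The ring of reacting atoms at the saddle point has five members: C9, S7 and O2 from one molecule, C4 and C6 from the other. Written out, the step is `CCC/[C:9](C)=[S+:7]/[O-:2].C[C:4]#[CH:6]>>CCC[C@@:9]1(C)[S:7][O:2][CH:6]=[C:4]1C`. The step drawn here, read from left to right, is a 1,3-dipolar cycloaddition of a sulfine (a thiocarbonyl oxide) to an alkyne.

Start with the dipole, `CCC/[C:9](C)=[S+:7]/[O-:2]`. Its carbon C9 bears a propyl group and a methyl group, and a double bond joins it to S7. S7 carries the formal positive charge and a single bond to O2, and O2 carries the formal negative charge. That gives a row of three atoms, C9, S7, O2, with the charges on the middle atom and on one end. The two ends of the row, C9 and O2, are the atoms that take on new bonds.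

The partner is propyne, `[CH:6]#[C:4]C`. A triple bond joins C4 and C6, C4 bears a methyl group, and C6 bears a hydrogen. As drawn, this molecule carries no formal charges.

Two bonds form, and each joins one end of the row to one alkyne carbon. C9-C4 forms, a new bond between two carbons that each bear a methyl group. O2-C6 forms, a new bond from the oxygen to the alkyne carbon that bears the hydrogen. C9-S7 drops to a single bond, and C4-C6 drops to a double bond.

The product, `CCC[C@@:9]1(C)[S:7][O:2][CH:6]=[C:4]1C`, is an uncharged five-membered ring with sulfur and oxygen as neighbours. C9 is now a stereocentre, drawn as one configuration, with propyl, methyl, S7 and C4 as its four different neighbours. C4 now bears its methyl group and C9, and C6 bears its hydrogen and O2.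

B3LYP-D3(BJ)/def2-SVP for energies, geometries and harmonic frequencies alike, ideal gases at 298.15 K and 1 atm each; in this class two molecules meet at the saddle point, and barriers count from the separated molecules. From electronic to Gibbs free energy a barrier adds three changes: zero-point energy, thermal enthalpy, and entropy times minus the temperature. This reaction's barrier: 18.0 kcal/mol in electronic energy, 31.2 kcal/mol in free energy; the correction is +13.2 kcal/mol. The entropy term alone comes to +12.6 kcal/mol: at the saddle point two molecules move as one unit, and free motion has turned into vibration. 615 reactions of the class are counted: their median correction is +13.8 kcal/mol, and four of five run from +12.6 kcal/mol to +15.3 kcal/mol; here it lies inside that range. Adding 13.8 kcal/mol to the electronic barrier of each of these reactions gave the one in free energy to within 1.5 kcal/mol in at least four cases in five: the margin to keep. For this reaction the sum is 31.8 kcal/mol, the computed barrier 31.2 kcal/mol: a gap of 0.6 kcal/mol, inside the margin. The def2-SVP basis is too small for the bonds of oxidised sulfur. On the same geometries the more reliable ωB97M-V/def2-TZVP gives this step an electronic barrier of 27.8 kcal/mol.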